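`CC(C)Cc1cc[c:3](-[c:7]2[n:2][o:8][c:4](=O)[o:9]2)cn1>>CC(C)Cc1cc[c:3]([N:2]=[C:7]=[O:9])cn1.O=[C:4]=[O:8]`

`O=[c:4]1[o:8][n:2][c:7](-[c:3]2ccc(-c3ncco3)nc2)[o:9]1>>O=[C:4]=[O:8].c1coc(-c2cc[c:3]([N:2]=[C:7]=[O:9])cn2)n1`

One class holds both reactions shown: taken from left to right as drawn, either one is a loss of carbon dioxide from a dioxazolone to an isocyanate (the Lossen type).

Both reactions share one reacting core: a pyridine ring whose carbon C3 carries a five-membered dioxazolone ring through C7. That ring runs from C7 through N2, O8, C4 and O9 back to C7, with N2 double-bonded to C7 and an exocyclic carbonyl oxygen on C4. This single molecule stands on the left-hand side of each reaction. The right-hand side holds two molecules: a pyridyl isocyanate, in which N2 is attached to C3 and C7 stands between N2 and O9, and carbon dioxide, built from C4, O8 and the carbonyl oxygen. C3-N2 is the new bond of the right-hand side. Three bonds of the left-hand side are lost: C3-C7, N2-O8 and C4-O9. C7-O9 rises to a double bond, and O8-C4 rises to a double bond. The one group that is changed stands on the pyridine ring. The isobutyl member carries an isobutyl group, bound through its methylene carbon; the oxazol-2-yl member carries an oxazole ring, bound through the carbon between that ring's nitrogen and oxygen. In each member this group sits on the ring carbon next to the pyridine nitrogen, para to C3. It stands on no atom whose bonds change and next to none, on the left-hand and the right-hand side alike.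

The reaction energies compared are electronic ones, for the gas phase; right-hand side less left-hand side, taken between the separate, relaxed molecules of the two sides: that is either member's reaction energy; lower means more negative or less positive, and a lower member is named only where the two differ by more than 1.0 kcal/mol; the structures of reactants and products were optimised once, at B3LYP-D3(BJ)/def2-SVP, and both levels use them.

Taken at B3LYP/def2-SVP, the reaction energy is -44.5 kcal/mol in the isobutyl member's case and -45.5 kcal/mol in the oxazol-2-yl member's; with a difference of 1.0 kcal/mol no lower member is named.

The isobutyl member's reaction energy at B3LYP-D3(BJ)/def2-SVP amounts to -40.9 kcal/mol, the oxazol-2-yl member's to -42.0 kcal/mol: the oxazol-2-yl member is lower in reaction energy by 1.1 kcal/mol.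

The difference, the oxazol-2-yl member's reaction energy less the isobutyl member's, is what a formal exchange would cost or give: the oxazol-2-yl member's reaction forwards together with the isobutyl member's backwards.

Putting B3LYP-D3(BJ)/def2-SVP in place of B3LYP/def2-SVP shifts the isobutyl member's reaction energy by +3.6 kcal/mol and the oxazol-2-yl member's by +3.5 kcal/mol; the difference between the two changes by 0.1 kcal/mol, from -1.0 kcal/mol to -1.1 kcal/mol.

In this class, where 269 pairs of 190 reactions are counted, one reaction energy shifts by 3.5 kcal/mol and a pair's difference by 0.1 kcal/mol (median sizes); in eight pairs out of ten the difference changes by 0.3 kcal/mol at most; 106 pairs can be ranked at B3LYP/def2-SVP, and at B3LYP-D3(BJ)/def2-SVP the ranking is unchanged in 96, reversed in none and lost, as too close, in 10; the pairs counted for the class include this pair.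

If a further pair from the class is to be judged, estimate the difference at B3LYP-D3(BJ)/def2-SVP by the one at B3LYP/def2-SVP; eight times out of ten the two lie within 0.3 kcal/mol; in 96 of the 106 ranked pairs the lower member stays the same; a difference changes by 0.1 kcal/mol in the median, a reaction energy on its own shifts by 3.5 kcal/mol: at least twice as much; the accuracy of either level is not what these counts test.

The rule, applied to this pair, misses by 0.1 kcal/mol, within the 0.3 kcal/mol allowed; no ranking can be given at B3LYP/def2-SVP; at B3LYP-D3(BJ)/def2-SVP the oxazol-2-yl member is the lower.

How often such an estimate holds was counted on some computed cases of the class; for further cases it may hold less often.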